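`Fc1ccccc1/[CH:7]=[CH:8]\[CH2:1][N:5]=[N+:4]=[N-:9]`

N9-C7 has to form and N5-C1 has to break: the azide group leaves C1 by its attached nitrogen N5 and arrives at C7 by its terminal nitrogen N9. The reaction as drawn is `Fc1ccccc1/[CH:7]=[CH:8]\[CH2:1][N:5]=[N+:4]=[N-:9]>>Fc1ccccc1[C@@H:7]([N:9]=[N+:4]=[N-:5])[CH:8]=[CH2:1]`. As drawn, from left to right, this step is a [3,3]-sigmatropic shift of an allylic azide (Winstein rearrangement). On the left, C1 is a methylene carbon that carries N5, and C8 and C7 share the carbon-carbon double bond, with C7 holding the fluorinated benzene ring. On the right, C7 holds both that ring and N9, and C1 has become the terminal methylene of a vinyl group. The carbon chain is redrawn as well: C1-C8 rises to a double bond, and C8-C7 drops to a single bond. The three nitrogens stay joined in one chain, N5, N4, N9, with N4 in the middle and carrying the formal positive charge on both sides; the formal negative charge stands on N9 on the left and on N5 on the right. The fluorine atom and the ring take no part in the drawn bond changes.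

For all numbers below, energies are given in electronic energy at B3LYP-D3(BJ)/def2-SVP in the gas phase and a barrier is counted from the minimum at the reactant end of the path, unless something else is named. Also, by bond order is meant the Wiberg bond order in the IAO basis, by charge the IAO charge. The two bonds to watch are N9-C7, on the incoming side, and N5-C1, on the outgoing side. Once 1% of the stretch of the path in which the bonds change lies behind, the electronic energy at B3LYP-D3(BJ)/def2-SVP in the gas phase has come to 9.5 kcal/mol above the minimum at the reactant end of the path; N9-C7 measures 2.70 Å (bond order 0.03), N5-C1 measures 1.54 Å (0.88). Do N5-C1 and N9-C7 change together, or does one of them change in advance of the other? Along the path N5-C1 changes before N9-C7. Each bond has its own place on the stretch: N5-C1 is half changed at 36% of the stretch of the path in which the bonds change, and N9-C7 is half changed at 61% of that stretch. The path runs in one stage.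

Where on this stretch does the transition state lie? 51% of the stretch of the path in which the bonds change lies before the transition state. And how far have the bond changes come there? Judged by how far the bond changes have come at the transition state, 54% on average (under 40% early, over 60% late), the transition state is central; the per cent of the stretch says where it lies on the way, which is another measure. Which of N5-C1 and N9-C7 stands further along at that saddle point? At the transition state, N5-C1 is further along than N9-C7. The lengths of N9-C7 and N5-C1 can now be read once more. Once 51% of the stretch of the path in which the bonds change lies behind, the electronic energy at B3LYP-D3(BJ)/def2-SVP in the gas phase has come to 27.1 kcal/mol above the minimum at the reactant end of the path; N9-C7 measures 2.12 Å (bond order 0.35), N5-C1 measures 2.22 Å (0.29). The point at 51% of that stretch is not the path's end: its energy stands 24.0 kcal/mol above the minimum at the product end of the path. The step has a reaction energy of 3.1 kcal/mol in electronic energy between the minima at the two ends of the path at B3LYP-D3(BJ)/def2-SVP in the gas phase. How high is the barrier of the step? The calculation gives a 27.1 kcal/mol barrier in electronic energy above the minimum at the reactant end of the path at B3LYP-D3(BJ)/def2-SVP in the gas phase. Beside it stands a 30.2 kcal/mol barrier in electronic energy above the minimum at the reactant end of the path at ωB97M-V/def2-TZVP//B3LYP-D3(BJ)/def2-SVP in the gas phase.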